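`C1CC1[C:7]1=[CH:1][CH2:2][C:9](=[O:6])[CH2:3]1`

On seeing the structures, the forecaster thought that C9 would let go of C2 and C3 in one concerted step and leave with O6 as carbon monoxide.

What do the drawings themselves fix? The reactant `[O:6]=[C:9]1[CH2:2][CH:1]=[C:7](C2CC2)[CH2:3]1` is a five-membered ring in which C9 carries O6 and is bonded to C2 and C3, while C7 bears the cyclopropyl group and a double bond to C1. The products are carbon monoxide and the diene `[CH2:2]=[CH:1][C:7](=[CH2:3])C1CC1`. C2-C9 and C3-C9 break, C2-C1 and C7-C3 rise to double bonds, and C1-C7 drops to a single bond.

What would such a step cost? The forecaster judged that the carbonyl group had no special push to leave. It reasoned that two carbon-carbon single bonds would be traded for one extra pi bond and the triple-bond character of the departing carbon monoxide, and it expected the step to cost energy overall. The forecaster inferred its barrier from these points alone.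

Would the two breaking bonds stretch evenly? The forecaster expected them to be unequally stretched at the transition state. It reasoned that loosening C2-C9 would develop radical-like character on the allylic system ending at C7, where the cyclopropyl group could help. The forecaster expected C2-C9 to be the longer, more advanced bond and C3-C9 the shorter one. The forecaster reasoned from the cost of the step that both bonds would still be partly intact, and it judged the transition state central.

What kind of path leads to the top? The structure there has a single imaginary frequency of 496i cm-1, and the path has a single stage.

What lengths do the two breaking bonds have? The optimised structures give a C2-C9 distance of 1.53 Å at the reactant end of the path and a C2-C9 distance of 2.15 Å at the transition state. The forecast of 2.30 Å for C2-C9 was 0.15 Å too long, which counts as a hit. The other breaking bond begins with a C3-C9 distance of 1.53 Å at the reactant end of the path and stands at a C3-C9 distance of 2.11 Å at the transition state. The forecast of 1.95 Å for C3-C9 was 0.16 Å too short. C3-C9 at the transition state, 2.11 Å, is shorter than C2-C9, 2.15 Å.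

Length alone leaves open how much of each bond remains. Bond orders are Wiberg bond orders in the IAO basis and charges are IAO charges, at B3LYP-D3(BJ)/def2-SVP. At the saddle point, the bond order of C2-C9 at the transition state, 0.39, and that of C3-C9, 0.42, are about the same. The bonds of the carbon frame stand at a C2-C1 bond order of 1.44 at the transition state, a C7-C3 bond order of 1.38 and a C1-C7 bond order of 1.38. The departing fragment shows a C9-O6 bond order of 2.25.

What happens to the charge on the carbon that leaves? The reactant has a charge of 0.40 e on C9 at the reactant end of the path, and the saddle point has a charge of 0.20 e on C9 at the transition state.

What does the motion across the top involve? C2-C9 makes up 50% of the stretching of the two breaking bonds in the imaginary mode, and C3-C9 makes up 50% of the stretching of the two breaking bonds in the imaginary mode.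

How much of the change has happened by then? C2-C9 stands at 59% of its change in bond order at the transition state, and C3-C9 stands at 57% of its change in bond order. C2-C9 and C3-C9 are about equally far along at the transition state, and along the path C2-C9 and C3-C9 change together. Now the place of the saddle point on the path. The blind forecast that the transition state would be central holds: the transition state is central.

Energies remain to be settled, and their convention has to be stated. What follows is electronic energy at ωB97M-V/def2-TZVP on geometries from B3LYP-D3(BJ)/def2-SVP in the gas phase wherever nothing else is named, with each barrier counted from the reactant at its lowest located minimum. What separates the two ends of the step? The calculation assigns it a reaction energy of 25.6 kcal/mol in electronic energy between the separate, relaxed molecules of the two sides at ωB97M-V/def2-TZVP//B3LYP-D3(BJ)/def2-SVP in the gas phase.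

What does a continuum medium do to the climb? Going from the gas phase to the SMD (solvation model based on density) continuum model of toluene at B3LYP-D3(BJ)/def2-SVP, in electronic energy, raises the barrier, counted from the reactant at its lowest located minimum, by 3.2 kcal/mol. The corresponding entry for acetonitrile is this: going from the gas phase to the SMD (solvation model based on density) continuum model of acetonitrile at B3LYP-D3(BJ)/def2-SVP, in electronic energy, raises the barrier, counted from the reactant at its lowest located minimum, by 4.0 kcal/mol.

How high, then, is the saddle point itself? Keeping the structures of the saddle point and of the minima on both sides as B3LYP-D3(BJ)/def2-SVP gave them, the barrier in electronic energy above the reactant at its lowest located minimum in the gas phase is 54.4 kcal/mol at B3LYP-D3(BJ)/def2-SVP, 54.4 kcal/mol at M06-2X/6-311+G(d,p), 61.8 kcal/mol at PBE0-D3(BJ)/def2-SVP, 59.5 kcal/mol at ωB97X-D/6-311+G(d,p) and 56.8 kcal/mol at ωB97M-V/def2-TZVP. The blind forecast of 47.0 kcal/mol for the barrier in electronic energy above the reactant at its lowest located minimum at ωB97M-V/def2-TZVP//B3LYP-D3(BJ)/def2-SVP in the gas phase was 9.8 kcal/mol too low.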